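`CC(C)(C)[C@@H:7]([CH:5]=[CH2:8])[S:6][C:4]#[N:9]>>CC(C)(C)/[CH:7]=[CH:5]\[CH2:8][N:9]=[C:4]=[S:6]`

`C1CCC([C@@H:7]([CH:5]=[CH2:8])[S:6][C:4]#[N:9])C1>>C1CCC(/[CH:7]=[CH:5]\[CH2:8][N:9]=[C:4]=[S:6])C1`

As drawn, from left to right, either reaction is a [3,3]-sigmatropic rearrangement of an allylic cyanate or thiocyanate to an isocyanate or isothiocyanate.

One change separates the two drawings: the group on C7 is a tert-butyl group in the tert-butyl member and a cyclopentyl group in the cyclopentyl member. The tert-butyl group joins C7 through a carbon carrying three methyl groups. The cyclopentyl group joins it through a carbon of a five-membered ring, and that carbon carries one hydrogen. Each reactant is an allylic thiocyanate: C7 is a stereocentre bearing one hydrogen, the changed group, the vinyl unit of C5 and C8, and S6, and S6 carries the cyano group of C4 and N9. In both members N9-C8 forms and S6-C7 breaks. C4-S6 rises to a double bond, C7-C5 rises to a double bond, C5-C8 drops to a single bond, and N9-C4 drops to a double bond. At the transition state the reacting atoms form a ring of six atoms. The changed group sits directly on one of them, C7, an atom that loses a bond. Each product is an allylic isothiocyanate: the group is still on C7, now a carbon of the double bond to C5, and C8 is a methylene carbon bonded to N9.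

The geometries come from B3LYP-D3(BJ)/def2-SVP for both levels; the barriers are given in electronic energy, in the gas phase; which barrier is the lower is said only for gaps over 1.0 kcal/mol; for either member a barrier is the height above the reactant at its lowest located minimum. The tert-butyl member's barrier stands at 19.3 kcal/mol and the cyclopentyl member's at 17.5 kcal/mol at B3LYP-D3(BJ)/def2-SVP, a gap of 1.8 kcal/mol with the cyclopentyl member as the lower. At ωB97M-V/def2-TZVP, the tert-butyl member has a barrier of 28.7 kcal/mol and the cyclopentyl member one of 26.6 kcal/mol; the gap is 2.1 kcal/mol, and the lower barrier is the cyclopentyl member's. With the change of level the tert-butyl member's barrier moves by +9.4 kcal/mol and the cyclopentyl member's by +9.1 kcal/mol; the cyclopentyl member's barrier less the tert-butyl member's makes a gap of -1.8 kcal/mol before the change and of -2.1 kcal/mol after, a move of 0.3 kcal/mol. Taking the counted pairs of the class together, 206 pairs of 148 reactions, the same change of level moves a barrier by 5.0 kcal/mol in the median and a pair's gap by 0.7 kcal/mol, sizes without sign; eight of ten gaps move by 1.5 kcal/mol or less; the order that is called at B3LYP-D3(BJ)/def2-SVP, in 141 pairs, stands at ωB97M-V/def2-TZVP in 126, is turned round in none and is too close to call in 15; this pair is among those counted. Where a further pair of the class comes in, the gap at ωB97M-V/def2-TZVP is estimated as the gap at B3LYP-D3(BJ)/def2-SVP, plus or minus 1.5 kcal/mol in eight cases of ten; a barrier by itself moves by 5.0 kcal/mol in the median, at least twice as far as a gap (0.7 kcal/mol); the 1.5 kcal/mol comes from the spread of the gaps' moves and says nothing of the error of either level. Here the gap moves by 0.3 kcal/mol, which is within the allowance of 1.5 kcal/mol; the cyclopentyl member has the lower barrier at B3LYP-D3(BJ)/def2-SVP and at ωB97M-V/def2-TZVP alike: the order holds.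

How often such an estimate holds was counted on some computed cases of the class; for further cases it may hold less often.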